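The groups on the reacting atoms can be read off the reaction as drawn: `[CH3:6][OH:5].CC(C)(C)C/[CH:3]=[N:8]/C>>[CH2:6]=[O:5].CC(C)(C)C[CH2:3][NH:8]C`. As drawn, from left to right, this step is an uncatalysed transfer of two hydrogens from an alcohol to an imine.

The alcohol is methanol. Its carbon, C6, bears three hydrogens, H6 among them, and a single bond to O5, and O5 bears H5. Neither of these two reacting atoms carries a further carbon group. The imine has its double bond between C3 and N8. C3 bears one hydrogen and a methylene group, and that methylene group is joined to a tert-butyl group, which puts one carbon between C3 and the quaternary carbon. N8 bears a methyl group and, as drawn, no hydrogen.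

Two bonds break, H6-C6 and O5-H5, and two bonds form, H6-C3 and H5-N8. Carbon C6 hands H6 to carbon C3, and oxygen O5 hands H5 to nitrogen N8. C6-O5 rises to a double bond, and C3-N8 drops to a single bond. No bond forms between a heavy atom of methanol and a heavy atom of the imine: the two partners exchange hydrogens alone. The methyl group on N8, the methylene group on C3 and the tert-butyl group stand unchanged on both sides of the arrow.

The products are formaldehyde and a secondary amine. In formaldehyde, C6 keeps two hydrogens and is doubly bonded to O5. In the amine, C3 has gained H6 and is now a methylene carbon, and N8 now bears the former H5 beside its methyl group.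

Gas phase, electronic energies, barriers from the separated molecules; the geometries come from B3LYP-D3(BJ)/def2-SVP. From B3LYP-D3(BJ)/def2-SVP to ωB97M-V/def2-TZVP this step's barrier goes from 19.0 kcal/mol to 29.8 kcal/mol: by +10.8 kcal/mol. The class's own record, 62 steps computed alike: a median move of +10.7 kcal/mol, eight of ten from +10.3 kcal/mol to +12.0 kcal/mol: this step lies inside that span. For a next step of this class computed alike: add the class's median to the barrier at B3LYP-D3(BJ)/def2-SVP and allow for 1.3 kcal/mol: in eight of ten or more of these steps the sum lay that near the barrier at ωB97M-V/def2-TZVP. On this step itself 19.0 kcal/mol with the median added gives 29.7 kcal/mol, 0.1 kcal/mol from the 29.8 kcal/mol at ωB97M-V/def2-TZVP: within that allowance; with nothing added the two barriers lie 10.8 kcal/mol apart; this step is one of the 62 steps counted.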